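As drawn in `Fc1c(F)c(F)c([C:2](=[CH2:3])[N-:8][N+:1]#[C:9]c2ccccc2)c(F)c1F>>Fc1c(F)c(F)c([C:2]2=[N:8][N:1]=[C:9](c3ccccc3)[CH2:3]2)c(F)c1F`, C2 carries a pentafluorophenyl ring and C9 a plain phenyl ring, while C3 is the methylene end, with two hydrogens and nothing else on it. Left of the arrow stands one open chain, five heavy atoms long, running C3, C2, N8, N1, C9. C3 and C2 share a double bond. C2 is singly bound to N8, which holds the formal negative charge. N8 is bound to N1, which holds the formal positive charge, and N1 is tied to C9 by a triple bond. Worth noting for later: this is one molecule going to one molecule, and nothing leaves. The two chain ends meet, and C9-C3 forms. Around that new bond the drawing reshuffles: C2-C3 drops to a single bond, N8-C2 rises to a double bond, and C9-N1 goes from triple to double. What comes out is a neutral five-membered ring, with C3 now a ring methylene between C2 and C9 and both formal charges gone.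

For this reaction's class there is a card (a summary in numbers, counted over reactions of one class), made from 34 reactions that we computed ourselves; as drawn, each is a 1,5-electrocyclisation of an N-vinyl nitrile imine; they all start from an N-vinyl nitrile imine with phenyl on the nitrile carbon and a group on the vinyl carbon that bears nitrogen. The setting: electronic energy, ωB97M-V/def2-TZVP//B3LYP-D3(BJ)/def2-SVP, the gas phase; a barrier is measured from the minimum at the reactant end of the path. Half of the card's barriers lie under 13.3 kcal/mol, half over it; the middle eight tenths reach from 11.8 kcal/mol to 14.4 kcal/mol. With each member left out in turn, the median of the others misses its barrier by 0.8 kcal/mol on the mean and comes within two kcal/mol for 91% of them. Estimated from the other members alone, this reaction's barrier is 13.3 kcal/mol. Calculated, this reaction's barrier is 14.5 kcal/mol. Against the card's middle eight tenths this barrier lies at the span's upper edge, within 0.1 kcal/mol of that end. At 1.2 kcal/mol too low, the estimate's miss is larger than the card's mean error of 0.8 kcal/mol. At the saddle point, C9-C3 spans 2.39 Å to 2.45 Å over the card's middle eight tenths, is estimated at 2.42 Å and calculated at 2.39 Å.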